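`C/[CH:3]=[CH:5]/[CH:7]=[CH2:8].C1CC1[CH:6]=[O:1]>>C[C@@H:3]1[CH:5]=[CH:7][CH2:8][O:1][C@@H:6]1C1CC1`

`[CH2:3]=[CH:5][CH:7]=[CH2:8].C1CC1[CH:6]=[O:1]>>C1CC1[C@@H:6]1[CH2:3][CH:5]=[CH:7][CH2:8][O:1]1`

Read from left to right, both reactions drawn here are of one class: each is a hetero-Diels-Alder reaction of a diene with a heterodienophile.

The heterodienophile is the same in both reactions: cyclopropanecarbaldehyde, whose carbonyl carbon C6 bears the cyclopropyl group and is double-bonded to O1. The bond changes are the same as well. Each diene offers the four-carbon chain C3, C5, C7, C8, with the double bonds C3-C5 and C7-C8 joined through the single bond C5-C7. Two new bonds form: C3-C6, between one diene end and the carbonyl carbon, and C8-O1, between the other diene end and the carbonyl oxygen. No bond breaks as drawn. C3-C5, C7-C8 and C6-O1 each drop to a single bond, and C5-C7 rises to a double bond. The dienes differ in one group. In the hydrogen member the diene is butadiene, and C3 is a methylene end carrying two hydrogens. In the methyl member the diene is a pentadiene, and a methyl group replaces one of those hydrogens. This group stands directly on C3, an atom that gains a bond. Each product is a six-membered ring of O1, C6, C3, C5, C7 and C8, with one ring oxygen, a double bond between C5 and C7, and the cyclopropyl group on C6. The methyl member's product also carries the methyl group on C3, the ring neighbour of C6.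

No structure is optimised anew in the solvent model: the geometries are the gas-phase ones; at 1.0 kcal/mol or less a gap counts as too close to call; the zero of both barriers is the separated molecules; the kind of energy and the level stay the same throughout: electronic energy, at B3LYP-D3(BJ)/def2-SVP. For the methyl member the barrier in the gas phase is 23.2 kcal/mol, for the hydrogen member it is 24.4 kcal/mol: the methyl member has the lower barrier, by 1.2 kcal/mol. In a conductor-like polarizable continuum model of toluene, the methyl member has a barrier of 24.1 kcal/mol and the hydrogen member one of 25.0 kcal/mol: the two lie 0.9 kcal/mol apart, too close to call. The methyl member's barrier moves by +0.9 kcal/mol from the gas phase to the conductor-like model of toluene, the hydrogen member's by +0.6 kcal/mol; the hydrogen member's barrier less the methyl member's makes a gap of +1.2 kcal/mol before the change and of +0.9 kcal/mol after, a move of 0.3 kcal/mol. Taking the counted pairs of the class together, 507 pairs of 515 reactions, the sizes of the moves have these medians: 0.5 kcal/mol for a barrier, 0.3 kcal/mol for a gap; for eight of ten gaps the move is 0.7 kcal/mol or less; among the 355 pairs with a called gap in the gas phase the order is the same in the conductor-like model of toluene for 337, the other way round for none and too close to call for 18; the count takes in this pair too. Turning to a further pair of the class, take the gap in the gas phase as the estimate of the gap in the conductor-like model of toluene, usually to within 0.7 kcal/mol; the barriers themselves move somewhat further: 0.5 kcal/mol in the median against 0.3 kcal/mol, less than twice as far; these numbers are on the change of medium alone, not on how true the continuum model is. This pair's gap moves by 0.3 kcal/mol, within the allowance of 0.7 kcal/mol; and the order that is called in the gas phase cannot be called in the conductor-like model of toluene.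

How often such an estimate holds was counted on some computed cases of the class; for further cases it may hold less often.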